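`CC(C)/[CH:5]=[S+:8]/[O-:6].NC(=O)[CH:9]=[CH2:3]`

The bonds to be made and broken run between C5, S8, O6, C9 and C3 in this reaction: `CC(C)/[CH:5]=[S+:8]/[O-:6].NC(=O)[CH:9]=[CH2:3]>>CC(C)[C@H:5]1[S:8][O:6][CH2:3][C@@H:9]1C(N)=O`. As drawn, from left to right, this step is a 1,3-dipolar cycloaddition of a sulfine (a thiocarbonyl oxide) to an alkene. This sulfine has two forms, and this step starts from the one with the larger group on carbon across from the oxygen; its barrier and reaction energy count from that form alone. The sulfine `CC(C)/[CH:5]=[S+:8]/[O-:6]` is a chain of three atoms, C5, S8 and O6: C5 carries one hydrogen and an isopropyl group and is double-bonded to S8, S8 bears the formal positive charge, and O6, bonded to S8 alone, bears the formal negative charge. The alkene `NC(=O)[CH:9]=[CH2:3]` is acrylamide: C9 carries one hydrogen and the carbamoyl group, and C3 is the methylene end of the double bond C9-C3. Two bonds form, C5-C9 and O6-C3, each joining an end of the chain to an end of the alkene. C5-S8 drops to a single bond, and C9-C3 drops to a single bond. At the saddle point the reacting atoms form a ring of five atoms, and the arrangement there is exo, with the amide carbonyl group s-trans to the double bond C9-C3. The product `CC(C)[C@H:5]1[S:8][O:6][CH2:3][C@@H:9]1C(N)=O` holds a new five-membered ring with no formal charge on S8 or O6. In it C5 bears the isopropyl group, a hydrogen and its new bond to C9, and C3 is a methylene group on O6. Measured from the separated molecules, the two barriers share one level, B3LYP-D3(BJ)/def2-SVP, which also gave geometries and harmonic frequencies; each gas counts as ideal, 1 atm, 298.15 K; in this class two molecules meet at the saddle point. A free energy of activation holds more than the electronic barrier: the changes in zero-point energy and thermal enthalpy, and the entropy change times minus the temperature. This step's barrier is 5.2 kcal/mol in electronic energy and 19.8 kcal/mol in free energy: a correction of +14.6 kcal/mol. The entropy term alone comes to +13.7 kcal/mol: at the saddle point two molecules move as one unit, and free motion has turned into vibration. Counted over 491 of the class's steps, the correction has a median of +14.9 kcal/mol; the middle four fifths reach from +14.0 kcal/mol to +15.8 kcal/mol; the step told here lies inside that range. Adding 14.9 kcal/mol to the electronic barrier of each of these steps gave the one in free energy to within 0.9 kcal/mol in at least four cases in five: the margin to keep. For this step the sum is 20.1 kcal/mol, the computed barrier 19.8 kcal/mol: a gap of 0.3 kcal/mol, inside the margin. Oxidised sulfur needs a larger basis than def2-SVP. B3LYP-D3(BJ)/def2-SVP puts this step's electronic barrier too low: on the same geometries ωB97M-V/def2-TZVP gives 17.0 kcal/mol.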